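In `COC[C:6]1=[CH:5][CH2:2][N:9]=[N:4][C@H:8]1C>>COC/[C:6]([CH:5]=[CH2:2])=[CH:8]\C.[N:9]#[N:4]`, a methoxymethyl group sits on C6, and the neighbouring ring carbon C8 carries a methyl group and one hydrogen and is a stereocentre. C2, the other carbon bonded to nitrogen, carries two hydrogens, and its neighbour C5 carries one. The reactant is a single six-membered ring of four carbons and two nitrogens, with a carbon-carbon double bond between C5 and C6 and a nitrogen-nitrogen double bond between N4 and N9; C2 is joined to N9 and C8 to N4. The ring comes apart at its two carbon-nitrogen bonds: C2-N9 breaks and C8-N4 breaks, N4-N9 rises to a triple bond, and the two nitrogens leave as a molecule of dinitrogen. In the open-chain carbon fragment, C2-C5 rises to a double bond, C6-C8 rises to a double bond and C5-C6 drops to a single bond. C2 is now a methylene end, and C8 is an alkene carbon bearing its methyl group and one hydrogen. As drawn, this reaction is a retro-Diels-Alder loss of dinitrogen from a 3,6-dihydropyridazine to a diene; a card (a summary in numbers, counted over reactions of one class) of that class is counted over 48 such reactions that we have computed ourselves; all of them start from a 3,6-dihydropyridazine with groups beside nitrogen and on the double bond; of each the card counts the path that forms the new stereogenic double bond in the (Z) form. At ωB97M-V/def2-TZVP//B3LYP-D3(BJ)/def2-SVP in the gas phase, all energies are electronic; a barrier counts from the minimum at the reactant end of the path. 14.0 kcal/mol is the card's median barrier, and 11.0 kcal/mol to 16.7 kcal/mol holds eight of ten of its barriers. As an estimate for a member left out, the median of the others has a mean absolute error of 2.1 kcal/mol; for 40% of the members it lies within two kcal/mol. For this reaction the estimate, the median of the other members, is 14.0 kcal/mol. Calculated, this reaction's barrier is 11.9 kcal/mol. The range of eight in ten of the card's barriers has this one inside it. The estimate stands 2.1 kcal/mol too high, which is about as large as the 2.1 kcal/mol that the card errs by on the mean. For the two breaking bonds the card keeps two counts: one of the shorter and one of the longer in each reaction; at the saddle point, the shorter breaking bond (C2-N9 here) spans 1.71 Å to 1.84 Å over the card's middle eight tenths, is estimated at 1.80 Å and calculated at 1.83 Å; the longer breaking bond (C8-N4 here) spans 1.85 Å to 1.97 Å over the card's middle eight tenths, is estimated at 1.88 Å and calculated at 1.84 Å.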